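`[H]/N=[C:2](\N)[NH:7][C:1](N)=[O:6]`

C2-O6 and N7-C2 are the bonds to be made and broken in `[H]/N=[C:2](\N)[NH:7][C:1](N)=[O:6]>>[H]/N=[C:2](\N)[O:6]/[C:1](N)=[N:7]/[H]`. This step is classed by the bonds that change in it: a carbon-oxygen bond forms, a carbon-nitrogen bond breaks, a carbon-nitrogen single bond becomes a double bond and a carbon-oxygen double bond becomes a single bond; the other members are steps that start from one molecule, taken from two public data sets and computed anew, that share this pattern. The sorting looks at the changing bonds and at which of them share an atom, at nothing beyond in the molecule; the members hold up to 10 non-hydrogen atoms. The reactant is a neutral open chain with two carbon centres, C1 and C2, linked through N7, which carries one hydrogen. C2 is the central carbon of a guanidine unit: besides N7 it bears an amino group and a double-bonded imino group. C1 is the carbon of a urea unit: besides N7 it bears an amino group and the carbonyl oxygen O6. O6 and C2 are connected in the reactant only through C1 and N7. The new bond C2-O6 joins the carbonyl oxygen to the guanidine carbon, and N7-C2 breaks, so N7 is left bonded to C1 alone among the carbons. In the same step, N7-C1 rises to a double bond and C1-O6 drops to a single bond. At the saddle point, C1, N7, C2 and O6 form a ring of four atoms. The product `[H]/N=[C:2](\N)[O:6]/[C:1](N)=[N:7]/[H]` is a neutral open chain linked through O6, which now bridges C1 and C2, and C1 now bears the imino nitrogen N7 with its hydrogen. Electronic energies in the gas phase, barriers from the minimum at the reactant end of the path; both levels on geometries from B3LYP-D3(BJ)/def2-SVP. This step's barrier reads 66.9 kcal/mol at B3LYP-D3(BJ)/def2-SVP and 64.5 kcal/mol at ωB97M-V/def2-TZVP, a move by -2.4 kcal/mol. The class's own record, 122 steps computed alike: a median move of -1.3 kcal/mol, eight of ten from -2.6 kcal/mol to +2.0 kcal/mol: this step lies inside that span. The class's median move, -1.3 kcal/mol, is smaller than the allowance, so it is the allowance that counts; take the barrier at B3LYP-D3(BJ)/def2-SVP of a next step computed alike and add the median of its class; the barrier at ωB97M-V/def2-TZVP should lie within 3.3 kcal/mol of that: eight of ten or more of the counted steps lay inside. With nothing added this step's barriers at B3LYP-D3(BJ)/def2-SVP and at ωB97M-V/def2-TZVP lie 2.4 kcal/mol apart; once the median is added the distance is 1.1 kcal/mol (the sum: 65.6 kcal/mol): within the allowance. The 122 steps counted include this step.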